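`Fc1c(F)c(F)c(-c2ccc[c:6]([N+:2]#[C-:3])c2)c(F)c1F`

On seeing the structures, the forecaster pictured the cyano fragment swinging around the aromatic carbon C6. The reactant `[C-:3]#[N+:2][c:6]1cccc(-c2c(F)c(F)c(F)c(F)c2F)c1` carries on C6 an isocyano group, bound through N2, with the positive formal charge on N2 and the negative one on the terminal carbon C3. The product `[N:2]#[C:3][c:6]1cccc(-c2c(F)c(F)c(F)c(F)c2F)c1` carries a cyano group on the same ring carbon, now bound through C3. C6-C3 forms and C6-N2 breaks. A pentafluorophenyl ring stands meta to C6 on both sides. The step drawn here, read from left to right, is a rearrangement of an isocyanide to a nitrile.

How high should the barrier be? The forecaster reasoned that the fragment would have to rotate while a strong bond from C6 to N2 loosened. It argued that bonding to C3 would have to compensate for that loss. The forecaster expected the ring bearing C6 to help somewhat by delocalizing charge as the fragment slid across. It thought the pentafluorophenyl ring would act mainly inductively from the meta position and would raise the barrier by a small amount. The forecaster inferred one figure for the barrier from these considerations.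

How long should the two changing bonds be at the saddle point? The forecaster pictured a triangular arrangement with C6, N2 and C3 all partly bonded to one another. It expected both partial bonds to be long and of comparable length. The forecaster guessed that C6-C3 would be slightly the longer of the two.

What should the transition state look like? The forecaster reasoned that bond making and bond breaking would be about equally advanced. It concluded that the transition state should be central.

Now to the calculation. For every energy that comes next, barriers are counted from the reactant at its lowest located minimum; unless something else is named they are given in enthalpy, in the gas phase, at ωB97M-V/def2-TZVP//B3LYP-D3(BJ)/def2-SVP. How far apart do the two ends of the step lie? Between them the calculation places a reaction energy of -19.3 kcal/mol in enthalpy between the separate, relaxed molecules of the two sides at ωB97M-V/def2-TZVP//B3LYP-D3(BJ)/def2-SVP in the gas phase.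

How high is the climb itself? Keeping the structures of the saddle point and of the minima on both sides as B3LYP-D3(BJ)/def2-SVP gave them, the barrier in enthalpy above the reactant at its lowest located minimum in the gas phase is 40.5 kcal/mol at B3LYP-D3(BJ)/def2-SVP, 37.1 kcal/mol at B3LYP/6-31G(d), 37.4 kcal/mol at B3LYP-D3(BJ)/6-31G(d), 36.4 kcal/mol at M06-2X/def2-TZVP and 35.5 kcal/mol at ωB97M-V/def2-TZVP. The blind forecast of 36.0 kcal/mol for the barrier in enthalpy above the reactant at its lowest located minimum at ωB97M-V/def2-TZVP//B3LYP-D3(BJ)/def2-SVP in the gas phase was 0.5 kcal/mol too high, which counts as a hit.

Does a continuum medium shift this barrier? Going from the gas phase to the SMD (solvation model based on density) continuum model of acetonitrile at B3LYP-D3(BJ)/def2-SVP, in electronic energy, moves the barrier, counted from the reactant at its lowest located minimum, by 0.5 kcal/mol, which counts as about the same. Going from the gas phase to the SMD (solvation model based on density) continuum model of toluene at B3LYP-D3(BJ)/def2-SVP, in electronic energy, moves the barrier, counted from the reactant at its lowest located minimum, by 0.3 kcal/mol, which counts as about the same.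

What do the changing bonds measure? Take the bond to nitrogen. In the calculation the path opens with C6-N2 measuring 1.38 Å at the reactant end of the path. The saddle point then has C6-N2 measuring 1.78 Å at the transition state. The forecast of 1.80 Å for C6-N2 was 0.02 Å too long, which counts as a hit.

Next comes the bond to carbon, read from the other end of the path. The optimised product has C6-C3 measuring 1.44 Å at the product end of the path. The optimised saddle point has C6-C3 measuring 1.64 Å at the transition state. The forecast of 1.85 Å for C6-C3 was 0.21 Å too long.

How far have the two bonds come at the saddle point? Here by bond order is meant the Wiberg bond order in the IAO basis, by charge the IAO charge, at B3LYP-D3(BJ)/def2-SVP. The calculation puts there a bond order of 0.68 for C6-C3 at the transition state and a bond order of 0.45 for C6-N2. C6-C3 has covered 62% of the way to its product bond order, and C6-N2 has covered 59% of the way to its product bond order. The two forming and breaking bonds have made 60% of their change in bond order on average, alongside a synchronicity of 0.98 at the transition state. Along the path the bonds change in one stage. The blind forecast that the transition state would be central does not hold: this is a late transition state.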